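Read off the drawing, `COC(=O)c1cccc([C:6]#[N+:3][S-:7])c1.[CH:5]#[CH:1]>>COC(=O)c1cccc(-[c:6]2[n:3][s:7][cH:1][cH:5]2)c1` has a substituent of more than hydrogen at one reacting atom: C6 carries a benzene ring, and that ring bears a methyl ester group meta to C6. As drawn, from left to right, this step is a 1,3-dipolar cycloaddition of a nitrile sulfide to an alkyne. The left side holds two molecules. The nitrile sulfide is a chain of three heavy atoms, C6, N3 and S7, with a triple bond C6-N3, a formal positive charge on N3 and a formal negative charge on the terminal sulfur, S7. Its partner is ethyne, the parent alkyne, in which the triple bond C5-C1 joins two carbons that each carry one hydrogen. These two ends are identical as drawn, so the labels alone tell them apart. The right side holds one neutral molecule, an isothiazole with the ester-bearing benzene ring as its substituent. This is a five-membered ring in which sulfur and nitrogen are neighbours. Two bonds form: C6-C5 links the substituted carbon of the nitrile sulfide to one alkyne carbon, and S7-C1 links the sulfur to the other. No bond breaks as drawn. C6-N3 and C5-C1, each triple on the left, stand on the right as bonds of the new ring. The two formal charges of the left side have no counterpart in the product as drawn.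
A single level serves throughout, B3LYP-D3(BJ)/def2-SVP in the gas phase, for geometries and harmonic frequencies too; a reaction energy here is the product side's energy less the reactant side's, taken between the separate, relaxed molecules of the two sides; throughout this class two molecules become one; 298.15 K, every species an ideal gas at 1 atm. A correction of +16.1 kcal/mol leads from this step's reaction energy of -83.6 kcal/mol in electronic energy to -67.5 kcal/mol in free energy. +13.0 kcal/mol is the entropy term by itself: two freely moving molecules have become one, which trades translation and rotation for vibration; beside the entropy term stands +3.1 kcal/mol of zero-point energy and thermal enthalpy. Leaving the class aside and counting all 22,021 computed steps in which two molecules become one, none larger than 28 non-hydrogen atoms, the middle one of the corrections is +18.1 kcal/mol; four in five stay between +16.1 kcal/mol and +19.7 kcal/mol; without a class to go by, the estimate is the electronic reaction energy plus 18.1 kcal/mol, give or take 2.0 kcal/mol. That count is mostly of cycloadditions, though, and a whole class of any kind can lie outside its margin, often at about 15 kcal/mol. Narrowed to this class (396 counted steps) the median correction is +17.4 kcal/mol and four in five fall between +15.9 kcal/mol and +19.4 kcal/mol; this step lies inside that range. With the class known, add 17.4 kcal/mol to a further step's electronic reaction energy to get the one in free energy, with a margin of 2.0 kcal/mol (how far that range reaches from its median); what the margin covers is the correction's spread, not the error of a reaction energy. For this step the count of molecules alone leads to -65.5 kcal/mol, the calculation to -67.5 kcal/mol: a gap of 2.0 kcal/mol, inside the count's margin of 2.0 kcal/mol. With the class known, -83.6 kcal/mol plus 17.4 kcal/mol comes to -66.2 kcal/mol, which leaves 1.3 kcal/mol to the computed -67.5 kcal/mol, inside the class's margin of 2.0 kcal/mol; of the two the class's rule lands nearer.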